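What could be known before any energy was worked out? The forecaster had the drawn structures, the list of bonds that change, the method and the medium. It had no length, no bond order and no energy. The reactant is `C=C(CC)C(C)(C)C(C)=O`, written with labels as `CC[C:8](=[CH2:1])[C:3](C)(C)[C:5](C)=O`. C3 is a quaternary carbon that bears two methyl groups, the acetyl carbon C5 and the alkene carbon C8. C8 carries an ethyl group and is doubly bonded to the terminal methylene C1. The product is `CC[C:8]1([C:5](C)=O)[CH2:1][C:3]1(C)C`, in which C8, C1 and C3 make up a three-membered ring and the acetyl group sits on C8. Reading one drawing against the other, C3-C5 breaks, C5-C8 forms, C3-C1 forms, and C8-C1 drops to a single bond. The reacting atoms C1, C3, C5 and C8 make up a ring of four atoms at the saddle point.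

From this the forecaster reasoned that an acyl shift coupled to a ring closure would have to pass through a very demanding, delocalised arrangement on the thermal surface. It expected a barrier well above that of an ordinary pericyclic step. The forecaster thought that the methyl groups on C3 and the ethyl group on C8 should help only a little, and that they would not remove the intrinsic cost of building the small ring while a carbon-carbon bond moves. For the geometry it expected both new bonds to be partly made to a like degree. The ring-closing contact should, in the forecaster's view, be fixed by the shape of the emerging ring, and the acyl transfer was expected to show a similar distance. The forecaster judged the energy change to be roughly neutral, so that the transition state should lie near the midpoint of the path.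

Which of these items has to be checked at the outset? Geometry comes ahead of energy, and the ring closure is a fair place to begin. The optimised saddle point has C3-C1 at 2.23 Å at the transition state. On that distance, the forecast of 2.10 Å for C3-C1 is 0.13 Å shorter than the calculated value and counts as a hit. For scale, the finished ring shows C3-C1 at 1.50 Å at the product end of the path.

What about the migrating acetyl carbon? Its new contact is found as C5-C8 at 1.55 Å at the transition state, against C5-C8 at 1.51 Å at the product end of the path. The blind forecast of 2.05 Å for C5-C8 at the transition state is 0.50 Å longer than the calculated value. The bond that the acetyl carbon gives up has to be seen beside it: C3-C5 at the transition state, 1.66 Å, is longer than C5-C8, 1.55 Å.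

Lengths alone do not say how much bonding is present, and for that a definition is needed: charges are IAO charges and bond orders are Wiberg bond orders in the IAO basis, at B3LYP-D3(BJ)/def2-SVP. With it, the bond order of C5-C8 at the transition state, 0.83, is larger than that of C3-C1, 0.39. Expressed as progress, C5-C8 has covered 85% of the way to its product bond order at the transition state, and C3-C1 has covered 40% of the way to its product bond order. The two new bonds are thus made less evenly than the forecaster expected, with C5-C8 ahead of C3-C1. For the breaking bond, C3-C5 has covered 24% of the way to its product bond order. The alkene bond has a bond order of 1.43 for C8-C1. How evenly are the changes spread? The analysis returns a synchronicity of 0.65 at the transition state, and along the path the bonds change in one stage.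

Where on the path does the saddle point then stand? On average the three forming and breaking bonds stand at 50% of their change in bond order at the transition state. As to its position, the blind forecast that the transition state would be central holds: this is a central transition state.

Does charge build up on the atoms that exchange partners? C3 goes from a charge of 0.00 e on C3 at the reactant end of the path to a charge of 0.10 e on C3 at the transition state. C5 goes from a charge of 0.38 e on C5 at the reactant end of the path to a charge of 0.30 e on C5 at the transition state.

Only the energies remain, and they need a convention: the level is M06-2X/def2-TZVP//B3LYP-D3(BJ)/def2-SVP in the gas phase and the energies are given in electronic energy, unless something else is named; a barrier is counted from the minimum at the reactant end of the path. How do the two ends of the path compare? The calculation finds a reaction energy in electronic energy between the minima at the two ends of the path at M06-2X/def2-TZVP//B3LYP-D3(BJ)/def2-SVP in the gas phase that comes to -2.0 kcal/mol. How high is the climb between them? The step has a barrier in electronic energy above the minimum at the reactant end of the path at M06-2X/def2-TZVP//B3LYP-D3(BJ)/def2-SVP in the gas phase that comes to 78.5 kcal/mol. Against this number, the blind forecast of 60.0 kcal/mol for the barrier in electronic energy above the minimum at the reactant end of the path at M06-2X/def2-TZVP//B3LYP-D3(BJ)/def2-SVP in the gas phase lies 18.5 kcal/mol under the calculated value.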